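What is actually on the page? `CC[C:3](=[O:1])/[CH:7]=[C:2](/C)[O:5][C:4](=O)c1ccccc1>>CC/[C:3]([O:1][C:4](=O)c1ccccc1)=[CH:7]/[C:2](C)=[O:5]`. On the left, C3 carries an ethyl group and a double bond to O1. C2 carries a methyl group and O5. C7, with its one hydrogen, stands between them, singly bonded to C3 and doubly bonded to C2. O5 holds the benzoyl group through C4, the carbonyl carbon attached to the phenyl ring. On the right, that benzoyl group stands on O1, and O5 is a carbonyl oxygen on C2.

Which bonds have to change? O1-C4 forms and O5-C4 breaks. C3-C7 rises to a double bond, and so does C2-O5. O1-C3 drops to a single bond, and so does C7-C2. As drawn, from left to right, this step is a 1,5-shift of an acyl group between the two oxygens of an enol ester of a 1,3-dicarbonyl compound.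

Three things need to be known. Where do the structures come from? How high is the barrier? How far does that figure differ from level to level? The first question has a plain answer: the saddle point and the minima on both sides were optimised at B3LYP-D3(BJ)/def2-SVP, and every other level here is a single point on those structures.

Unless something else is named, an energy here is an electronic energy at B3LYP-D3(BJ)/def2-SVP in the gas phase, and a barrier is counted from the reactant at its lowest located minimum. For the height of the saddle point, the calculation finds a 15.4 kcal/mol barrier in electronic energy above the reactant at its lowest located minimum at B3LYP-D3(BJ)/def2-SVP in the gas phase.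

What does a single point with another method give for the same saddle point? One answer is a 16.8 kcal/mol barrier in electronic energy above the reactant at its lowest located minimum at ωB97X-D/6-311+G(d,p)//B3LYP-D3(BJ)/def2-SVP in the gas phase. With another basis set, the calculation arrives at a 17.3 kcal/mol barrier in electronic energy above the reactant at its lowest located minimum at ωB97X-D/def2-TZVP//B3LYP-D3(BJ)/def2-SVP in the gas phase.

A barrier leaves open how the two sides of the step stand against each other, and the ethyl and methyl groups make them two distinct molecules. What separates them? The calculation yields a reaction energy of 0.5 kcal/mol in electronic energy between the separate, relaxed molecules of the two sides at B3LYP-D3(BJ)/def2-SVP in the gas phase. Next comes a reaction energy of 0.2 kcal/mol in electronic energy between the separate, relaxed molecules of the two sides at ωB97X-D/6-311+G(d,p)//B3LYP-D3(BJ)/def2-SVP in the gas phase. The remaining level yields a reaction energy of 0.3 kcal/mol in electronic energy between the separate, relaxed molecules of the two sides at ωB97X-D/def2-TZVP//B3LYP-D3(BJ)/def2-SVP in the gas phase.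

One question remains: what is the size of each shift in the barrier against the level of the geometry? Taking the levels in the same order, going from B3LYP-D3(BJ)/def2-SVP to ωB97X-D/6-311+G(d,p)//B3LYP-D3(BJ)/def2-SVP, in electronic energy in the gas phase, raises the barrier, counted from the reactant at its lowest located minimum, by 1.5 kcal/mol. Then, going from B3LYP-D3(BJ)/def2-SVP to ωB97X-D/def2-TZVP//B3LYP-D3(BJ)/def2-SVP, in electronic energy in the gas phase, raises the barrier, counted from the reactant at its lowest located minimum, by 1.9 kcal/mol.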